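A: Take what the forecaster could see. It had the reactant `C[NH:9][C:6](C)(C)[C:7](=O)[OH:4]`, the product `C[NH:9][C:7](=O)[C:6](C)(C)[OH:4]`, and the list of four bonds that change. It had none of the calculation's numbers: no length, no bond order, no energy.

B: Read me the structures, then.

A: In the reactant N9 is bonded to C6, the carbon that carries two methyl groups. C6 is bonded to C7, the carboxyl carbon, and C7 bears the hydroxyl oxygen O4. In the product N9 sits on C7 and O4 sits on C6. So N9-C7 forms and C6-O4 forms, while C7-O4 breaks and C6-N9 breaks. The bond between C6 and C7 is drawn on both sides.

B: And the four reacting atoms close a ring?

A: Yes, a ring of four atoms: C6, C7, O4 and N9.

B: What did the forecaster make of that?

A: The forecaster reasoned that two groups swapping places on neighbouring carbons in one four-centre arrangement should be costly. It thought that each migrating atom would be only partly bonded to both carbons at the saddle point. The forecaster argued that some features should ease the cost. It thought that the nitrogen could make use of the carbonyl group at the acyl carbon, and that an acyl carbon should release its oxygen more willingly than a saturated carbon would. It reasoned that the two methyl groups should support positive character on the carbon that the nitrogen leaves. With no outside help, the forecaster concluded that the barrier should remain large.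

B: And the geometry?

A: The forecaster pictured the forming bond to nitrogen and the breaking bond to oxygen at the acyl carbon as equally stretched. It expected both to be clearly longer than ordinary single bonds. The forecaster judged that the transition state would be central between the two sides.

B: Before any number, whose calculation is this?

A: That comes next, in full.

The energies are electronic energies at B3LYP-D3/TZVP in the gas phase, each side as the set optimised it: the energies and the saddle point come from the RGD1 data set, which assigned the saddle point to this reaction with a trained classifier and reports no path followed from it at a DFT level. Ours are the bond orders (Wiberg, IAO basis) and the IAO charges, at B3LYP-D3(BJ)/def2-SVP on the set's geometries.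

B: Good. What do the four distances look like at the saddle point?

A: The calculation gives 1.46 Å for N9-C7 and 2.24 Å for C6-O4 and 1.56 Å for C7-O4 and 2.36 Å for C6-N9 at the transition state.

B: What do the bond orders say about the two bonds at C7?

A: The calculation gives N9-C7 with a bond order of 0.91 and C7-O4 with a bond order of 0.68. On the shares of change: N9-C7 has made 72% of its change in bond order, and C7-O4 has made 40% of its change in bond order.

B: And the two bonds at C6?

A: There the calculation gives C6-O4 with a bond order of 0.20 and C6-N9 with a bond order of 0.18. In shares, C6-O4 has made 20% of its change in bond order, and C6-N9 has made 82% of its change in bond order.

B: Which comparisons between the bonds does the calculation allow?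

A: For the two forming bonds, at the transition state, C6-O4 is less advanced than N9-C7. For the two breaking bonds, C6-N9 is further along than C7-O4 at the transition state.

B: Where does the charge sit in the ring?

A: The two carbons carry 0.49 e on C7 at the transition state and 0.27 e on C6. The two heteroatoms carry -0.61 e on O4 and -0.39 e on N9.

B: And all four bonds seen as one figure?

A: For that, on average the four forming and breaking bonds stand at 53% of their change in bond order.

B: Now the energies. How high is the climb?

A: The calculation gives a barrier above the reactant that comes to 71.4 kcal/mol.

B: And the balance between the two sides?

A: It gives a reaction energy that comes to -7.2 kcal/mol. For the way back it gives a reverse barrier of 78.6 kcal/mol above the product.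

B: Then go through the items one at a time. The position of the saddle point?

A: On the position: the blind forecast that the transition state would be central holds: the saddle point is central.

B: The bond to nitrogen at C7?

A: On N9-C7: the blind forecast of 1.85 Å for N9-C7 at the transition state is 0.39 Å longer than the calculated value.

B: The bond to oxygen at C7?

A: On C7-O4: the forecast of 1.85 Å for C7-O4 is 0.29 Å longer than the calculated value.

B: And the height?

A: On the barrier: the blind forecast of 58.0 kcal/mol for the barrier lies 13.4 kcal/mol under the calculated value.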